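`C[C@@H:8]1[C:3](=O)[CH:2]=[C:4]1c1ccc([N+](=O)[O-])cc1>>C/[CH:8]=[C:4](/c1ccc([N+](=O)[O-])cc1)[CH:2]=[C:3]=O`

`C[C@@H:8]1[C:3](=O)[CH:2]=[C:4]1c1c(F)c(F)c(F)c(F)c1F>>C/[CH:8]=[C:4](/c1c(F)c(F)c(F)c(F)c1F)[CH:2]=[C:3]=O`

The pair shown is made of two reactions of a single class: from left to right as drawn, an electrocyclic ring opening of a cyclobutenone to a vinylketene each time.

The one change between the two structures is the group on C4: the 4-nitrophenyl member carries a 4-nitrophenyl ring there, the pentafluorophenyl member a pentafluorophenyl ring. Left-hand side, in both members: a cyclobutenone, a four-membered carbon ring with a ketone carbon in it. Right-hand side, in both members: a vinylketene, an open chain with the ring gone.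

The bond changes are the same in the two members, so I note them once. C3-C8 breaks; this is the ring bond between the carbonyl carbon C3 and C8, the carbon with the methyl group. C3-C2 rises to a double bond, C4-C8 rises to a double bond, and C2-C4 drops to a single bond. On the right-hand side, C3 holds two double bonds, one to C2 and one to its oxygen: that is the ketene end of the chain. C8, drawn as a stereocentre on the left-hand side, is an alkene carbon on the right-hand side.

Now the position of the group. It is bonded directly to C4 on both sides, and C4 is itself an atom whose bonds change. The two neighbours of C4, C2 and C8, change bonds too. C3 is one atom further off, attached to C2 on both sides and to C8 on the left-hand side alone.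

Either member's reaction energy is a difference between the reactant and the product, each at its lowest located minimum: right-hand side less left-hand side; the four numbers rest on the structures optimised at B3LYP-D3(BJ)/def2-SVP; the four reaction energies are electronic energies, computed for the gas phase; a difference of 1.0 kcal/mol or less is too close to call; above that, the lower reaction energy is the more negative or less positive one.

Taken at M06-2X/def2-TZVP, the reaction energy is -2.0 kcal/mol in the 4-nitrophenyl member's case and -0.6 kcal/mol in the pentafluorophenyl member's; the 4-nitrophenyl member's reaction energy is the lower of the two, by 1.4 kcal/mol.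

The reaction energies at ωB97M-V/def2-TZVP are 0.3 kcal/mol (the 4-nitrophenyl member) and 1.3 kcal/mol (the pentafluorophenyl member); the two differ by 1.0 kcal/mol: too close to call.

Subtracting the 4-nitrophenyl member's reaction energy from the pentafluorophenyl member's gives the energy of a formal exchange: the pentafluorophenyl member's reaction forwards, the 4-nitrophenyl member's backwards.

Putting ωB97M-V/def2-TZVP in place of M06-2X/def2-TZVP shifts the 4-nitrophenyl member's reaction energy by +2.3 kcal/mol and the pentafluorophenyl member's by +1.9 kcal/mol; the difference reads +1.4 kcal/mol at M06-2X/def2-TZVP and +1.0 kcal/mol at ωB97M-V/def2-TZVP and so changes by 0.4 kcal/mol.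

Within the class (350 counted pairs from 307 reactions), by size, reaction energies shift by 2.4 kcal/mol in the median and differences change by 0.3 kcal/mol; eight in ten differences change by no more than 0.6 kcal/mol; a lower member can be named at M06-2X/def2-TZVP in 247 pairs: at ωB97M-V/def2-TZVP the same member is lower in 229, the other in none, and the call is too close in 18; this pair is part of that count.

For one more pair from the class, the difference at ωB97M-V/def2-TZVP can be put equal to the one at M06-2X/def2-TZVP, a rule that is off by 0.6 kcal/mol or less eight times out of ten; the lower member stays the lower in 229 of 247 pairs that can be ranked; for a single reaction energy the median shift is 2.4 kcal/mol, two times the difference's 0.3 kcal/mol or more; the accuracy of either level is not what these counts test.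

The rule, applied to this pair, misses by 0.4 kcal/mol, within the 0.6 kcal/mol allowed; the 4-nitrophenyl member lies lower at M06-2X/def2-TZVP, while at ωB97M-V/def2-TZVP no lower member can be named.

How often such an estimate holds was counted on some computed cases of the class; for further cases it may hold less often.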